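Question: `C[C:5]1(C)[CH2:2][C:1](=O)[CH2:7]1>>C[C:5](C)=[CH2:2].O=[C:1]=[CH2:7]` In this cleavage of the four-membered ring, which ring bond has come furthest at the transition state, the one between a methylene group and the carbon that bears the two methyl groups, or the one between a methylene group and the carbonyl carbon?

Answer: The reactant `C[C:5]1(C)[CH2:2][C:1](=O)[CH2:7]1` is a cyclobutanone with two methyl groups on the ring carbon opposite the carbonyl group. The products are an alkene, `C[C:5](C)=[CH2:2]`, and a ketene, `O=[C:1]=[CH2:7]`. Two ring bonds break, C5-C7 and C2-C1. For the alkene and the ketene, where the path ends, the product molecules lie side by side in one complex.

Bond by bond, the Wiberg order (IAO basis, at B3LYP-D3(BJ)/def2-SVP) at the reactant end of the path, then at the transition state, then at the product end: C5-C7 0.97, 0.28, 0.00; C2-C1 0.96, 0.71, 0.01; C5-C2 0.97, 1.20, 1.90; C7-C1 0.96, 1.43, 1.75. C5-C7 joins the carbon with the two methyl groups to the methylene group that stays with the ketene, and C2-C1 joins the other methylene group to the carbonyl carbon; of the bonds that form or break, C5-C7, which breaks, has come furthest at the transition state, 71% of its change in bond order, and C2-C1, which breaks, least, 26%. Over the bonds that form or break (C5-C7 and C2-C1), and not over those that only change their order, the synchronicity at the transition state comes to 0.54; at 1 all of them would have gone through the same share of their change in bond order.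

In e, and once more in the order reactant end of the path, transition state, product end, the labelled atoms bear these IAO charges, at B3LYP-D3(BJ)/def2-SVP: C5 0.06, 0.17, 0.05; C2 -0.32, -0.30, -0.33; C1 0.39, 0.32, 0.44; C7 -0.32, -0.41, -0.53. C5 is the ring carbon that bears the two methyl groups, with a methylene group on either side of it in the ring, and at the transition state C5 is more positive than at the reactant end of the path, by 0.11 e, and than at the product end, by 0.12 e. Reactant end of the path, transition state, product end: in that order, the sum of the Wiberg orders of the changing bonds that end at one atom: C5 (C5-C7 and C5-C2): 1.94, 1.48, 1.90, the transition state's the lowest of the three. Lowest at the transition state, by 0.10 or more against both ends, in 84, neither lowest nor highest by that much in 15, highest in 1: that is how the sum of the orders of an atom's changing bonds stands in every 100 labelled carbon and hydrogen atoms, in the steps computed for this set as this one was, that have two or more such bonds and are more positive at the transition state than at either end of the path; C5 is among the 84 with the lowest sum at the transition state.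

For the opening of the cyclobutanone ring into alkene and ketene the calculation gives a barrier of 50.0 kcal/mol in electronic energy above the minimum at the reactant end of the path at ωB97M-V/def2-TZVP//B3LYP-D3(BJ)/def2-SVP in the gas phase.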